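The first thought on seeing `COC(=O)[C:2](C)=[N+:3]=[N-:9].CC(C)[C:8]#[C:4]C>>COC(=O)[C@@:2]1(C)[N:3]=[N:9][C:8](C(C)C)=[C:4]1C` concerns what kind of step this is. The step drawn here, read from left to right, is a 1,3-dipolar cycloaddition of a diazo compound to an alkyne. Partner A is `COC(=O)[C:2](C)=[N+:3]=[N-:9]`, which bears C2, N3 and N9, and partner B is `C[C:4]#[C:8]C(C)C`, which bears C4 and C8.

What can be read off the drawing? C2 carries the ester group and a methyl group, C4 carries a methyl group and C8 an isopropyl group. C2-C4 and N9-C8 form, so a ring of five atoms closes.

What might somebody expect from this alone? The forecaster reasoned that an unactivated alkyne should be a poor dipolarophile. It thought that the ester group should temper the diazo compound. The forecaster expected a barrier that reflected mainly the distortion of both molecules. Then there is the matter of the two forming bonds. The forecaster argued that C2 should be the nucleophilic end of the dipole and N9 the electrophilic end. It judged that C4 should be the slightly more electron-rich alkyne carbon. The forecaster expected C2-C4 to be the more advanced bond at the transition state. It expected N9-C8 to stay longer because of the isopropyl group and a weaker nitrogen-carbon interaction. The forecaster concluded that the transition state should be central, given the barrier it had in mind and the shorter bond.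

Each of these claims needs its own number. How high is the climb? To fix terms, here the level is ωB97M-V/def2-TZVP//B3LYP-D3(BJ)/def2-SVP in the gas phase, energies are told in electronic energy and a barrier is measured from the separated molecules, save where something else is named. A first figure comes with a 14.7 kcal/mol barrier above the separated molecules, in electronic energy at B3LYP-D3(BJ)/def2-SVP in the gas phase. The figure to weigh is an 18.9 kcal/mol barrier above the separated molecules, in electronic energy at ωB97M-V/def2-TZVP//B3LYP-D3(BJ)/def2-SVP in the gas phase. The blind forecast of 22.0 kcal/mol for the barrier in electronic energy above the separated molecules at ωB97M-V/def2-TZVP//B3LYP-D3(BJ)/def2-SVP in the gas phase proved 3.1 kcal/mol too high.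

What lies at the end of the path? Next comes a reaction energy of -49.5 kcal/mol between the separate, relaxed molecules of the two sides, in electronic energy at ωB97M-V/def2-TZVP//B3LYP-D3(BJ)/def2-SVP in the gas phase.

What is spent on reshaping each molecule, and what is won back? The electronic distortion energy of partner A at B3LYP-D3(BJ)/def2-SVP in the gas phase, 21.0 kcal/mol, is larger than that of partner B, 12.4 kcal/mol. Against that stands an electronic interaction energy of -18.8 kcal/mol between the two distorted partners at the transition state at B3LYP-D3(BJ)/def2-SVP in the gas phase. Which frontier pairing lies closer? The gap from the HOMO of partner B to the LUMO of partner A at B3LYP-D3(BJ)/def2-SVP, 5.0 eV, is smaller than the gap from the HOMO of partner A to the LUMO of partner B at B3LYP-D3(BJ)/def2-SVP, 7.6 eV.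

How long are the new bonds at each end of the climb? The path ends with a C2-C4 distance of 1.51 Å at the product end of the path and an N9-C8 distance of 1.44 Å. The saddle point has a C2-C4 distance of 2.32 Å at the transition state. The forecast of 2.25 Å for C2-C4 proved 0.07 Å too short, which counts as a hit.

And what of the other new bond? The optimised structure has an N9-C8 distance of 2.18 Å. The forecast of 2.45 Å for N9-C8 proved 0.27 Å too long. On these lengths, the guess that C2-C4 would lead and N9-C8 stay longer does not hold.

What do the bond orders add? Charges are IAO charges and bond orders are Wiberg bond orders in the IAO basis, at B3LYP-D3(BJ)/def2-SVP. The bond order of C2-C4 at the transition state, 0.27, and that of N9-C8, 0.30, are about the same. The drawn multiple bonds of the reacting atoms stand at a bond order of 1.23 for C2-N3 at the transition state, a bond order of 2.45 for C4-C8 and a bond order of 2.27 for N3-N9.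

Does the path pause anywhere? Along the path the bonds change in one stage. Along the path C2-C4 and N9-C8 change together. Does one new bond stand further on at the saddle point? At the transition state, N9-C8 and C2-C4 are about equally far along, with a synchronicity of 0.98 at the transition state.

How far along is the saddle point as a whole? On average the two forming bonds stand at 28% of their change in bond order at the transition state. The blind forecast that the transition state would be central does not hold: the saddle point is early.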